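For the step `c1(cc(ccc1)-c1c(cccc1C)C)CO[c:3]1[cH:2][cH:9]c(cn1)[C@@H](CC(=O)O)F.[CH3:5]>>C(=O)(C[C@@H](F)C1[CH:9][C@H:2]([C:3](OCc2cccc(c2)-c2c(cccc2C)C)=NC=1)[CH3:5])O`, how high is the barrier and how long is C2-C5 at the transition state?

The forecaster could see the structures, the bonds that change, the level, the medium and what was asked; it could see no number of the calculation. What happens here is an attack of a small carbon radical at a ring carbon of a six-membered aromatic ring. In the six-membered ring of the substrate, C2 sits between C3 and C9. C3 carries the ether oxygen and is bonded to the ring nitrogen. In the drawn product, C2-C5 has formed, and C2-C9 and C3-C2 have each dropped to a single bond.

The forecaster pictured the methyl radical attacking C2. C2 should become tetrahedral, and the unpaired electron should spread from C9 through the remaining carbon-carbon double bond. The forecaster expected the biaryl unit and the fluorinated acid side chain to act almost only as spectators. It reasoned that the new sigma bond should largely pay for the stabilization lost from the ring, but that disturbing the ring and bending the methyl group would still cost energy. The forecaster thought the ring nitrogen would make the ring slightly more receptive to a weakly nucleophilic radical. It judged that C2 would fall short of the best site because the nitrogen would not hold the spin directly. It expected the alkoxy group on C3 to donate electron density into C2 and to disfavour the radical slightly. The forecaster concluded that the electronic barrier should lie close to that of the parent addition to benzene. It reasoned that a moderately exothermic step should have an early transition state with a long forming bond C2-C5.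

For the energies, counting starts at the separated molecules, in gas-phase electronic energy. The geometries and energies were computed with OrbMol v2, a neural network potential. The overall energy balance of the step is a -21.9 kcal/mol reaction energy between the separated, relaxed molecules of the two sides. The computation finds a barrier that comes to 7.1 kcal/mol. The blind guess of 8.0 kcal/mol for the barrier turned out 0.9 kcal/mol too high. The path started from a single starting conformer.

The geometry comes next. The ring bond on the C9 side shows a C2-C9 length of 1.37 Å at the reactant end of the path, C2-C9 measuring 1.40 Å in the transition state and C2-C9 measuring 1.50 Å at the path's product end. On the C3 side the ring bond has a C3-C2 separation of 1.40 Å in the path's first minimum, C3-C2 measuring 1.42 Å in the transition state and C3-C2 measuring 1.50 Å at the product end of the path. The new bond to the methyl carbon has C2-C5 of length 1.54 Å at the product end of the path and C2-C5 measuring 2.22 Å at the transition state. The forecast of 2.29 Å for C2-C5 proved 0.07 Å too long. The potential approximates ωB97M-V/def2-TZVPD. The energy of the separated reactants was raised by four tenths of a kcal/mol, a shift fitted to DFT on like steps.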